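`C[CH:9]=[N+:4]=[N-:5].CC(=O)[C:3](C)=[CH2:2]`

Ring first. At the saddle point the reacting atoms form a ring of five atoms: C9, N4, N5, C3 and C2. The reaction as drawn is `C[CH:9]=[N+:4]=[N-:5].CC(=O)[C:3](C)=[CH2:2]>>CC(=O)[C@@:3]1(C)[N:5]=[N:4][C@@H:9](C)[CH2:2]1`. I read the left side. C9 is the carbon of the diazo group and carries a methyl group. C2 is the methylene end of the alkene. C3 carries a methyl group and the carbonyl group. Two bonds form: C9-C2 and N5-C3. C2-C3 drops to a single bond. C9-N4 drops to a single bond too. As drawn, from left to right, this step is a 1,3-dipolar cycloaddition of a diazo compound to an alkene.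

Now the geometry. The saddle point and the minima on both sides were optimised at B3LYP-D3(BJ)/def2-SVP. Every other level here is a single point on those geometries. Two questions are open. How high is the barrier at each level? What is the reaction energy at each level?

The setting, unless another is named: electronic energy, B3LYP-D3(BJ)/def2-SVP, the gas phase, with a barrier measured from the separated molecules. I begin with the geometry's own level. The calculation gives a 3.4 kcal/mol barrier in electronic energy above the separated molecules at B3LYP-D3(BJ)/def2-SVP in the gas phase. I add a reaction energy that comes to -34.5 kcal/mol in electronic energy between the separate, relaxed molecules of the two sides at B3LYP-D3(BJ)/def2-SVP in the gas phase.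

Now the other levels, one at a time. Next on my list comes an 11.4 kcal/mol barrier in electronic energy above the separated molecules at B3LYP/def2-SVP//B3LYP-D3(BJ)/def2-SVP in the gas phase. Beside it I write a reaction energy that comes to -27.1 kcal/mol in electronic energy between the separate, relaxed molecules of the two sides at B3LYP/def2-SVP//B3LYP-D3(BJ)/def2-SVP in the gas phase. In electronic energy in the gas phase, the change from B3LYP-D3(BJ)/def2-SVP to B3LYP/def2-SVP//B3LYP-D3(BJ)/def2-SVP raises the barrier, counted from the separated molecules, by 8.0 kcal/mol.

I change the basis set. This step now has a 6.3 kcal/mol barrier in electronic energy above the separated molecules at B3LYP-D3(BJ)/def2-TZVP//B3LYP-D3(BJ)/def2-SVP in the gas phase. Its partner is a reaction energy that comes to -29.9 kcal/mol in electronic energy between the separate, relaxed molecules of the two sides at B3LYP-D3(BJ)/def2-TZVP//B3LYP-D3(BJ)/def2-SVP in the gas phase. In electronic energy in the gas phase, the change from B3LYP-D3(BJ)/def2-SVP to B3LYP-D3(BJ)/def2-TZVP//B3LYP-D3(BJ)/def2-SVP raises the barrier, counted from the separated molecules, by 2.9 kcal/mol.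

Another functional on that basis set. I note a 4.9 kcal/mol barrier in electronic energy above the separated molecules at PBE0-D3(BJ)/def2-TZVP//B3LYP-D3(BJ)/def2-SVP in the gas phase. With it goes a reaction energy that comes to -39.7 kcal/mol in electronic energy between the separate, relaxed molecules of the two sides at PBE0-D3(BJ)/def2-TZVP//B3LYP-D3(BJ)/def2-SVP in the gas phase. In electronic energy in the gas phase, the change from B3LYP-D3(BJ)/def2-SVP to PBE0-D3(BJ)/def2-TZVP//B3LYP-D3(BJ)/def2-SVP raises the barrier, counted from the separated molecules, by 1.5 kcal/mol.

Back to the first basis set, with a further functional. Here I have a 6.5 kcal/mol barrier in electronic energy above the separated molecules at ωB97X-D/def2-SVP//B3LYP-D3(BJ)/def2-SVP in the gas phase. I set down a reaction energy that comes to -41.6 kcal/mol in electronic energy between the separate, relaxed molecules of the two sides at ωB97X-D/def2-SVP//B3LYP-D3(BJ)/def2-SVP in the gas phase. In electronic energy in the gas phase, the change from B3LYP-D3(BJ)/def2-SVP to ωB97X-D/def2-SVP//B3LYP-D3(BJ)/def2-SVP raises the barrier, counted from the separated molecules, by 3.1 kcal/mol.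

Last, a level with its own functional and its own basis set. That entry is a 6.2 kcal/mol barrier in electronic energy above the separated molecules at M06-2X/6-311+G(d,p)//B3LYP-D3(BJ)/def2-SVP in the gas phase. Next to it stands a reaction energy that comes to -39.7 kcal/mol in electronic energy between the separate, relaxed molecules of the two sides at M06-2X/6-311+G(d,p)//B3LYP-D3(BJ)/def2-SVP in the gas phase. In electronic energy in the gas phase, the change from B3LYP-D3(BJ)/def2-SVP to M06-2X/6-311+G(d,p)//B3LYP-D3(BJ)/def2-SVP raises the barrier, counted from the separated molecules, by 2.8 kcal/mol.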